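Which of the two bonds gives way first when this anion comes apart? I start from the drawing: `COc1ccc(-c2cc3[c:8]([C:7](=[O:2])[O-:6])[n:3][o:4][c:1]3cc2F)cc1>>COc1ccc(-c2cc([C:8]#[N:3])[c:1]([O-:4])cc2F)cc1.[C:7](=[O:2])=[O:6]`. As drawn, from left to right, this step is a Kemp decarboxylation, in which a 1,2-benzisoxazole-3-carboxylate loses carbon dioxide as the N-O bond breaks, drawn as one step.

I read the labels. The drawing shows a five-membered ring fused to a benzene ring. In that ring, C8 is bonded to N3, N3 to O4, and O4 to C1. C8 carries the carboxylate carbon C7, with O2 and O6 on it, and the formal negative charge sits on O6. Fluorine and the methoxyphenyl group stand on other carbons of the benzene ring. Two bonds must break: C7-C8 and N3-O4. No new sigma link appears anywhere in the drawing. C7 leaves with both its oxygens as carbon dioxide. C8 and N3 stay joined and end as the cyano group. O4 stays on C1 and carries the formal negative charge in the product.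

Do the two breaks belong to one event? The path has a single stage, and the saddle point has a single imaginary frequency of 401i cm-1.

I need the starting geometry next. The reactant has C7-C8 measuring 1.53 Å at the reactant end of the path and N3-O4 measuring 1.41 Å. The optimised saddle point has C7-C8 at 1.79 Å and N3-O4 at 2.11 Å at the transition state.

How far has each bond come? I switch to bond orders: charges are IAO charges and bond orders are Wiberg bond orders in the IAO basis, at B3LYP-D3(BJ)/ma-def2-SVP (with p functions on hydrogen). At the saddle point, the bond order of N3-O4 at the transition state, 0.36, is smaller than that of C7-C8, 0.51. C7-C8 has made 44% of its change in bond order at the transition state, and N3-O4 has made 66% of its change in bond order. N3-O4 is further along than C7-C8 at the transition state. That settles my opening question: along the path N3-O4 changes before C7-C8.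

Where does the saddle point lie between the two ends? The two breaking bonds have made 55% of their change in bond order on average at the transition state, and this is a central transition state.

What happens to the charge on O4? The calculation has -0.21 e on O4 at the reactant end of the path and -0.51 e on O4 at the transition state.

Now the energy. Unless something else is named, barriers are counted from the minimum at the reactant end of the path and given in free energy (harmonic, 1 M), in a conductor-like polarizable continuum model of acetonitrile, at ωB97M-V/def2-TZVP//B3LYP-D3(BJ)/ma-def2-SVP (with p functions on hydrogen); the geometries were optimised in that medium too. The climb to the saddle point comes out as a barrier of 23.3 kcal/mol in free energy (harmonic, 1 M) above the minimum at the reactant end of the path at ωB97M-V/def2-TZVP//B3LYP-D3(BJ)/ma-def2-SVP (with p functions on hydrogen) in a conductor-like polarizable continuum model of acetonitrile. Where does the step end? I close the path with a reaction energy of -34.7 kcal/mol in free energy (harmonic, 1 M) between the minima at the two ends of the path at ωB97M-V/def2-TZVP//B3LYP-D3(BJ)/ma-def2-SVP (with p functions on hydrogen) in a conductor-like polarizable continuum model of acetonitrile.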